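Which bonds have to be made and broken? Read them off the reaction as drawn: `O=[C:4]([CH:9]=[N+:8]=[N-:2])[CH2:6]Cc1ccccc1Cl>>[N:2]#[N:8].O=[C:4]=[CH:9][CH2:6]Cc1ccccc1Cl`. As drawn, from left to right, this step is a Wolff rearrangement. You get C6-C9 as the new bond, and C6-C4 and C9-N8 as the two bonds that break. What are you looking at on the left? A single molecule, an open chain in which a diazo group is joined to a ketone. C4 is the carbonyl carbon, and it bears the oxygen, C9 and C6. C9 is the diazo carbon, and besides C4 and N8 it bears one hydrogen. N8 is the central nitrogen of the diazo unit and carries the formal positive charge, while N2 at the end carries the formal negative charge. What sits on C6? C6 is a methylene carbon, and beyond it stand a second methylene and then a benzene ring, with a chlorine on the ring carbon next to the one that holds the chain. No bond beyond C6 is among those that change. C6 therefore exchanges one neighbour for another, taking all it carries from C4 to C9. And the right side? You now have two molecules. N2 and N8 leave as dinitrogen, and N8-N2 rises to a triple bond. The other molecule is a ketene: C4-C9 rises to a double bond, C4 now bears the oxygen and C9 alone, and C9 bears its hydrogen and C6. Neither product carries a formal charge.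
Geometries from B3LYP-D3(BJ)/def2-SVP; on them electronic energies in the gas phase, barriers from the reactant at its lowest located minimum. This step's barrier is 45.2 kcal/mol at B3LYP-D3(BJ)/def2-SVP and 34.8 kcal/mol at ωB97M-V/def2-TZVP: it moves by -10.4 kcal/mol. The class's own record, 101 steps computed alike: a median move of -10.2 kcal/mol, eight of ten from -11.1 kcal/mol to -8.2 kcal/mol: this step lies inside that span. For a next step of this class computed alike: add the class's median to the barrier at B3LYP-D3(BJ)/def2-SVP and allow for 2.0 kcal/mol: in eight of ten or more of these steps the sum lay that near the barrier at ωB97M-V/def2-TZVP. On this step itself 45.2 kcal/mol with the median added gives 35.0 kcal/mol, 0.2 kcal/mol from the 34.8 kcal/mol at ωB97M-V/def2-TZVP: within that allowance; taken as it is, the barrier at B3LYP-D3(BJ)/def2-SVP misses that at ωB97M-V/def2-TZVP by 10.4 kcal/mol; this step is one of the 101 steps counted.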